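Of the bonds to be made and broken in `CC(C)[C:1](/[CH:5]=[CH:7]\[CH:6]=[CH2:8])=[O:3]>>CC(C)[C:1]1=[CH:5][CH:7]=[CH:6][CH2:8][O:3]1`, one forms, C8-O3, and none breaks. As drawn, from left to right, this step is a 6 pi electrocyclic ring closure. The reactant is an open-chain ketone: O3 is double-bonded to C1, which also carries an isopropyl group and the four-carbon chain C5, C7, C6, C8. That chain has two carbon-carbon double bonds, C7-C5 and C8-C6, joined through the single bond C6-C7, and C8 is its methylene end. The C7-C5 double bond is drawn cis, with C1 and C6 on the same side. C1-O3 drops to a single bond, C7-C5 and C8-C6 likewise. C5-C1 rises to a double bond, C6-C7 likewise. The product is a six-membered ring of five carbons and O3, in which O3 links C1 and C8. A barrier is counted from the reactant at its lowest located minimum; the geometries are those optimised in the gas phase, and a solvent model enters by single-point energies on them; every barrier here is an electronic energy at B3LYP-D3(BJ)/def2-SVP. In a conductor-like polarizable continuum model of acetonitrile this step's barrier is 22.4 kcal/mol; in the SMD (solvation model based on density) continuum model of acetonitrile it is 21.7 kcal/mol, and the shift is -0.7 kcal/mol. Taking the 134 counted steps of the class together, the median shift of the barrier is -0.7 kcal/mol; eight of ten lie between -0.9 kcal/mol and -0.5 kcal/mol; this step belongs to those counted and lies within that span. For a further step that belongs to this class, the barrier in the SMD model of acetonitrile is estimated as the one in the conductor-like model of acetonitrile less 0.7 kcal/mol; the margin that goes with the estimate is 0.2 kcal/mol, the farthest that the span runs from its median; the margin tells how well the one model's barrier can stand in for the other's, nothing on either model's accuracy. For the step at hand, 22.4 kcal/mol less 0.7 kcal/mol gives 21.7 kcal/mol, the very value computed in the SMD model of acetonitrile, to the tenth; the barrier in the conductor-like model of acetonitrile, left as it is, lies 0.7 kcal/mol from the value computed in the SMD model of acetonitrile.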